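In `C[Si](C)(C)O[C:8](=[CH2:9])[CH2:1][O:6][S@:5](C)=O>>C[Si](C)(C)O[C:8]([CH2:9][S:5](C)(=O)=[O:6])=[CH2:1]`, the bond to be made is C9-S5 and the bond to be broken is C1-O6. As drawn, from left to right, this step is a [2,3] rearrangement of an allyl sulfinate to an allyl sulfone.

The reactant `[CH2:9]=[C:8]([CH2:1][O:6][S@:5](C)=O)O[Si](C)(C)C` is a trimethylsilyl enol ether. C8 carries the trimethylsilyloxy group through its oxygen, the terminal methylene C9 through a double bond, and the methylene C1 through a single bond. C1 holds O6, the single-bonded oxygen of the sulfinate, and O6 leads on to S5. S5 is drawn as a stereocentre, with a methyl group, O6 and a double-bonded oxygen around it. C9 and C1 are both joined to C8, so the allyl unit runs C9, C8, C1. At the saddle point, the reacting atoms C9, C8, C1, O6 and S5 form a ring of five atoms. In the product `[CH2:1]=[C:8]([CH2:9][S:5](C)(=O)=[O:6])O[Si](C)(C)C`, C9-C8 drops to a single bond, C8-C1 rises to a double bond, and C1 is the terminal methylene. O6-S5 rises to a double bond, and S5 bears two double-bonded oxygens, the methyl group and C9.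

Geometries from B3LYP-D3(BJ)/def2-SVP; on them electronic energies in the gas phase, barriers from the reactant at its lowest located minimum. This step's barrier is 40.5 kcal/mol at B3LYP/def2-SVP and 38.4 kcal/mol at B3LYP-D3(BJ)/def2-SVP: it moves by -2.1 kcal/mol. That move has a median of -1.2 kcal/mol in its class (98 steps computed alike) and runs from -2.2 kcal/mol to +0.3 kcal/mol in eight of ten: this step lies inside that span. The steps scatter around the class's median move, -1.2 kcal/mol, by more than its size, so mind the allowance first; on a next step computed alike the B3LYP/def2-SVP barrier and the class's median together estimate the barrier that B3LYP-D3(BJ)/def2-SVP would give, allowance 1.5 kcal/mol: eight of ten or more of the steps counted came within the allowance. If nothing is added, this step's barrier at B3LYP/def2-SVP is 2.1 kcal/mol off the one at B3LYP-D3(BJ)/def2-SVP; counting the median in, the sum is 39.3 kcal/mol, the distance 0.9 kcal/mol: within the allowance. This step is itself among the 98 steps counted.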